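`Fc1c(F)c(F)c([N:7]=[N+:6]=[N-:3])c(F)c1F.N#CC[CH:4]=[CH2:5]`

N7, the azide nitrogen at the ring end, carries a pentafluorophenyl group, N3 is the bare terminal nitrogen, and N6 sits between them. On the other partner C5 is a methylene end, and C4 carries a methylene that bears the cyano group. The step as drawn: `Fc1c(F)c(F)c([N:7]=[N+:6]=[N-:3])c(F)c1F.N#CC[CH:4]=[CH2:5]>>N#CC[C@H:4]1[N:7](c2c(F)c(F)c(F)c(F)c2F)[N:6]=[N:3][CH2:5]1`. The step drawn here, read from left to right, is a 1,3-dipolar cycloaddition of an azide to an alkene. Two bonds form, N7-C4 and N3-C5, and the drawn product has a ring of five atoms.

The forecaster reasoned that the pentafluorophenyl group would pull electron density out of the azide and lower its frontier orbitals. It thought the cyano group too remote to do more than weakly withdraw from the double bond. A mediocre match should leave no strong polarization to lower the barrier, and the forecaster judged terminal alkenes easy partners. It expected a barrier typical of an unactivated alkene, somewhat lowered by the aryl group. For the reaction energy the forecaster reasoned that two pi bonds would be traded for two new sigma bonds. It expected a clearly downhill reaction.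

Here the level is ωB97M-V/def2-TZVP//B3LYP-D3(BJ)/def2-SVP in the gas phase, energies are told in electronic energy and a barrier is measured from the separated molecules, save where something else is named. The saddle point stands at a 17.0 kcal/mol barrier in electronic energy above the separated molecules at ωB97M-V/def2-TZVP//B3LYP-D3(BJ)/def2-SVP in the gas phase. The blind forecast of 20.0 kcal/mol for the barrier in electronic energy above the separated molecules at ωB97M-V/def2-TZVP//B3LYP-D3(BJ)/def2-SVP in the gas phase proved 3.0 kcal/mol too high.

Now up the ladder of energy kinds. Next comes an 18.1 kcal/mol barrier in electronic energy with zero-point energy above the separated molecules at ωB97M-V/def2-TZVP//B3LYP-D3(BJ)/def2-SVP in the gas phase. After that stands a 17.6 kcal/mol barrier in enthalpy above the separated molecules at ωB97M-V/def2-TZVP//B3LYP-D3(BJ)/def2-SVP in the gas phase. The free energy of activation is the free-energy difference between the saddle point and the starting state, the quantity that enters the rate of the step. The step then needs a 30.5 kcal/mol barrier in free energy (harmonic, 1 atm) above the separated molecules at ωB97M-V/def2-TZVP//B3LYP-D3(BJ)/def2-SVP in the gas phase. Swapping the treatment of the low modes brings a 32.0 kcal/mol barrier in free energy (low modes after Grimme, 1 atm) above the separated molecules at ωB97M-V/def2-TZVP//B3LYP-D3(BJ)/def2-SVP in the gas phase. A change of standard state gives a 28.6 kcal/mol barrier in free energy (harmonic, 1 M) above the separated molecules at ωB97M-V/def2-TZVP//B3LYP-D3(BJ)/def2-SVP in the gas phase. Its counterpart for the low modes is a 30.1 kcal/mol barrier in free energy (low modes after Grimme, 1 M) above the separated molecules at ωB97M-V/def2-TZVP//B3LYP-D3(BJ)/def2-SVP in the gas phase.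

So far every count has begun from one zero. The other zero is the complex of the two partners. From there the climb is a 22.8 kcal/mol barrier in electronic energy above the complex of the two partners at ωB97M-V/def2-TZVP//B3LYP-D3(BJ)/def2-SVP in the gas phase. Its free-energy partner is a 25.8 kcal/mol barrier in free energy (harmonic, 1 atm) above the complex of the two partners at ωB97M-V/def2-TZVP//B3LYP-D3(BJ)/def2-SVP in the gas phase.

A check on the geometry level alone comes next. Counted from the complex of the two partners the barrier in electronic energy at B3LYP-D3(BJ)/def2-SVP in the gas phase is 7.8 kcal/mol higher than counted from the separated molecules. Keep basis-set superposition in mind: with a double-zeta basis, partners that sit close use each other's basis functions, so the complex and the saddle point both come out a few kcal/mol too low relative to the separated molecules.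

Last, where the step leads. The path has a reaction energy that comes to -25.8 kcal/mol in electronic energy between the minima at the two ends of the path at ωB97M-V/def2-TZVP//B3LYP-D3(BJ)/def2-SVP in the gas phase. The same path shows a reaction energy that comes to -20.8 kcal/mol in electronic energy between the minima at the two ends of the path at B3LYP-D3(BJ)/def2-SVP in the gas phase. The reaction has a reaction energy that comes to -31.7 kcal/mol in electronic energy between the separate, relaxed molecules of the two sides at ωB97M-V/def2-TZVP//B3LYP-D3(BJ)/def2-SVP in the gas phase. The blind forecast of -26.0 kcal/mol for the reaction energy in electronic energy between the separate, relaxed molecules of the two sides at ωB97M-V/def2-TZVP//B3LYP-D3(BJ)/def2-SVP in the gas phase proved 5.7 kcal/mol too high.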